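What does trading one group on the diene do to this ring closure, and what at the transition state goes along with it?

The methyl member as drawn: `C[C:6]([CH:3]=[CH2:4])=[CH2:1].C1CC1[C:7](C1CC1)=[S:9]>>C[C:6]1=[CH:3][CH2:4][C:7](C2CC2)(C2CC2)[S:9][CH2:1]1`. For the methoxy member the diene is `[CH2:4]=[CH:3][C:6](=[CH2:1])OC`, and the partner stays `[S:9]=[C:7](C1CC1)C1CC1`, the thioketone with two cyclopropyl groups on C7. Either way the product is a six-membered ring holding one sulfur. Reading the labels, two bonds form, C4-C7 and C1-S9. C1-C6, C3-C4 and C7-S9 drop to single bonds, and C3-C6 rises to a double bond.

C6 carries the group that varies. C6 is joined to C1 and to C3, so the group sits next to C1, an atom that gains a bond, and C3 stands between C6 and C4.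

Open questions for these notes: how high is the barrier in each member? How long is each new bond at the transition state? Does the charge on a reacting atom differ between the two, and on which atom? Where does the step end?

Barrier now. Here the level is ωB97M-V/def2-TZVP//B3LYP-D3(BJ)/def2-SVP in the gas phase, energies are told in electronic energy and a barrier is measured from the separated molecules, save where something else is named. Going from the methyl member to the methoxy member raises the barrier in electronic energy above the separated molecules at ωB97M-V/def2-TZVP//B3LYP-D3(BJ)/def2-SVP in the gas phase by 1.6 kcal/mol, from 16.9 kcal/mol to 18.5 kcal/mol. Beside that, the barrier in electronic energy above the separated molecules at B3LYP-D3(BJ)/def2-SVP in the gas phase for the methoxy member, 11.8 kcal/mol, is higher than that for the methyl member, 10.5 kcal/mol.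

On to the two saddle points, one bond at a time. By bond order is meant the Wiberg bond order in the IAO basis, by charge the IAO charge, at B3LYP-D3(BJ)/def2-SVP. C1 is the reacting atom beside the group. Start with its bond to S9. C1-S9 at the transition state of the methoxy member, 2.44 Å, is shorter than that bond at the transition state of the methyl member, 2.48 Å. Then the other end of the diene, past C3, where C4 meets C7. C4-C7 at the transition state of the methoxy member, 2.19 Å, is shorter than that bond at the transition state of the methyl member, 2.23 Å.

How evenly do the two new bonds come along in each member? C4-C7 and C1-S9 are about equally far along at the transition state of the methyl member, and C4-C7 and C1-S9 are about equally far along at the transition state of the methoxy member. And where on the path does each saddle point sit? The transition state of the methyl member is early, and the transition state of the methoxy member is central.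

Where does the step end? The reaction energy in electronic energy between the separate, relaxed molecules of the two sides at ωB97M-V/def2-TZVP//B3LYP-D3(BJ)/def2-SVP in the gas phase for the methyl member, -30.9 kcal/mol, and that for the methoxy member, -31.0 kcal/mol, are about the same.

Next, the charges on the reacting atoms. The two members are about the same in the charge on C4, the charge on C7 and the charge on S9, all at the transition state. That leaves C1, beside the group. The charge on C1 at the transition state of the methyl member, -0.24 e, is more positive than that at the transition state of the methoxy member, -0.31 e.

Does the charge on C1 go along with the barrier in this pair?

In this pair the lower barrier in electronic energy above the separated molecules at ωB97M-V/def2-TZVP//B3LYP-D3(BJ)/def2-SVP in the gas phase goes with the less negative charge on C1 at the transition state.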